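How far along its path does the saddle point of this step lie, and does the step go with the others of its class?

Let us begin at the reactant end of the path, where no bond has started to change yet. The reaction as drawn is `C[C@H:4]1[O:5][CH:1]=[C:9]1CC#N>>C/[CH:4]=[C:9](\CC#N)[CH:1]=[O:5]`. As drawn, from left to right, this step is a four-electron ring opening of a 2H-oxete.

Take the left side atom by atom, with the structure in front of you. The reactant, `C[C@H:4]1[O:5][CH:1]=[C:9]1CC#N`, is a four-membered ring of three carbons and one oxygen. Walk round it: C4 is joined to O5, O5 to C1, C1 to C9, and C9 back to C4. The ring holds one double bond, C1-C9, and the other three ring bonds are single.

Now look at what each of these atoms carries. C4 is the one saturated carbon of the ring. It bears a methyl group and a hydrogen, and it is a stereocentre as drawn. O5 carries nothing beyond its two ring bonds. C1 bears one hydrogen. C9 bears no hydrogen at all; its substituent is a methylene group that carries the cyano group, which places the cyano group one carbon away from the ring.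

Next, go to the right side. The product, `C/[CH:4]=[C:9](/[CH:1]=[O:5])CC#N`, is an open chain with no ring in it. C1 is now an aldehyde carbon: it keeps its hydrogen, holds O5 by a double bond and is joined to C9 by a single bond. C9 and C4 make up a carbon-carbon double bond. C9 keeps the methylene group with its cyano group, and C4 keeps its methyl group and its hydrogen. As drawn, the product has no stereocentre at C4.

Lay the two sides next to each other and the changes can be read off one at a time. O5-C4 breaks, and this is what opens the ring. O5-C1 rises to a double bond. C9-C4 rises to a double bond. C1-C9 drops to a single bond. No new pair of atoms becomes bonded, and the only pair that parts is O5 and C4.

Counted from the minimum at the reactant end of the path, the energies are electronic, at B3LYP-D3(BJ)/def2-SVP in the gas phase; how far a bond has come is measured by the share made of its change in Wiberg bond order from end to end of the path. 23.8 kcal/mol up to the saddle point, -25.5 kcal/mol from end to end of the path. At the saddle point O5-C4 measures 2.00 Å (bond order 0.50). At the saddle point the breaking bond has come 48% of its way; its class, 209 steps computed alike, has a median of 48%, with eight of ten from 45% to 57%: this step lies inside that span. Up to a reaction energy of -27.6 kcal/mol, their median, these steps make up the more downhill half, with saddle points at a median of 48%; the other half at 50%: in this class the two halves do not part clearly; this step is of the less downhill half. Its class beside two others computed alike, in the order of their median reaction energies; each gives that median and the median of how far the bonds have come at the saddle points: a diimide reduction of an alkene, 222 steps: -71.4 kcal/mol, 21%; this step's class, 209 steps: -27.6 kcal/mol, 48%; a loss of dinitrogen from a 2,5-disubstituted tetrazole to a nitrile imine, 74 steps: +20.4 kcal/mol, 68%.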